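Let us put the step on the board: `C[C@@H:5]1[O:7][CH:8]=[C:1]1C1OCCO1>>C/[CH:5]=[C:1](\C1OCCO1)[CH:8]=[O:7]`. The left-hand structure holds a four-membered ring and a five-membered dioxolane ring. In the four-membered ring, C5 carries a methyl group and a hydrogen, C1 carries the dioxolane ring, C8 carries one hydrogen, and O7 links C5 to C8. Reading from left to right, O7-C5 breaks, O7-C8 rises to a double bond, C1-C5 rises to a double bond, and C8-C1 drops to a single bond. On the right we have an open chain with an aldehyde group on C1.

As drawn, from left to right, this step is a four-electron ring opening of a 2H-oxete.

We have one saddle point here, and several questions about it. How high is it? From which point do we count? What do other levels make of the same geometries? What do continuum solvents do to the barrier?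

Let us fix our terms: barriers are counted from the reactant at its lowest located minimum; unless something else is named they are given in electronic energy, in the gas phase, at ωB97M-V/def2-TZVP//B3LYP-D3(BJ)/def2-SVP. For this ring the calculation finds a barrier in electronic energy above the reactant at its lowest located minimum at ωB97M-V/def2-TZVP//B3LYP-D3(BJ)/def2-SVP in the gas phase that comes to 26.4 kcal/mol.

Now the starting point. Counting once more, we have a barrier in electronic energy above the minimum at the reactant end of the path at ωB97M-V/def2-TZVP//B3LYP-D3(BJ)/def2-SVP in the gas phase that comes to 26.4 kcal/mol.

Next we keep the geometries and change the level. The barrier in electronic energy above the reactant at its lowest located minimum in the gas phase, always with the saddle point and the minima on both sides as optimised at B3LYP-D3(BJ)/def2-SVP, comes to 22.9 kcal/mol at B3LYP-D3(BJ)/def2-SVP, 22.4 kcal/mol at B3LYP-D3(BJ)/6-31G(d), 21.7 kcal/mol at B3LYP-D3(BJ)/def2-TZVP, 29.2 kcal/mol at M06-2X/def2-TZVP and 26.4 kcal/mol at ωB97M-V/def2-TZVP.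

Let us take the shifts one at a time, each against the level that made the geometries. Set against B3LYP-D3(BJ)/def2-SVP, B3LYP-D3(BJ)/6-31G(d)//B3LYP-D3(BJ)/def2-SVP moves the barrier, counted from the reactant at its lowest located minimum, by 0.4 kcal/mol, which counts as about the same, both in electronic energy in the gas phase. Next on the board, set against B3LYP-D3(BJ)/def2-SVP, B3LYP-D3(BJ)/def2-TZVP//B3LYP-D3(BJ)/def2-SVP lowers the barrier, counted from the reactant at its lowest located minimum, by 1.2 kcal/mol, both in electronic energy in the gas phase. The third entry reads differently: set against B3LYP-D3(BJ)/def2-SVP, M06-2X/def2-TZVP//B3LYP-D3(BJ)/def2-SVP raises the barrier, counted from the reactant at its lowest located minimum, by 6.3 kcal/mol, both in electronic energy in the gas phase.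

Last come the four continuum models, which we write down in turn. Going from the gas phase to a conductor-like polarizable continuum model of acetonitrile at B3LYP-D3(BJ)/def2-SVP, in electronic energy, lowers the barrier, counted from the reactant at its lowest located minimum, by 1.1 kcal/mol. With the second model of that solvent, going from the gas phase to the SMD (solvation model based on density) continuum model of acetonitrile at B3LYP-D3(BJ)/def2-SVP, in electronic energy, moves the barrier, counted from the reactant at its lowest located minimum, by 0.7 kcal/mol, which counts as about the same. Turning to the other solvent, going from the gas phase to a conductor-like polarizable continuum model of toluene at B3LYP-D3(BJ)/def2-SVP, in electronic energy, moves the barrier, counted from the reactant at its lowest located minimum, by 0.6 kcal/mol, which counts as about the same. In its second model, going from the gas phase to the SMD (solvation model based on density) continuum model of toluene at B3LYP-D3(BJ)/def2-SVP, in electronic energy, moves the barrier, counted from the reactant at its lowest located minimum, by 0.3 kcal/mol, which counts as about the same.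

Where does the step lead? The step has a reaction energy of -20.6 kcal/mol in electronic energy between the minima at the two ends of the path at ωB97M-V/def2-TZVP//B3LYP-D3(BJ)/def2-SVP in the gas phase. It also shows a reaction energy of -25.2 kcal/mol in electronic energy between the minima at the two ends of the path at B3LYP-D3(BJ)/def2-SVP in the gas phase.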